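Two bonds have to be made in `COC(=O)C[N:3]=[N+:1]=[N-:2].CC(=O)[N:4]=[C:9]=O>>COC(=O)C[n:3]1[n:1][n:2][n:4](C(C)=O)[c:9]1=O`: N3-C9 and N2-N4. No bond has to break outright: N3-N1, N1-N2 and C9-N4 stay as links of the new ring. On the left, N3 of the azide carries the methylene group next to the ester group, N1 is the central nitrogen with the formal plus charge, and N2 is the terminal nitrogen with the formal minus charge. In the isocyanate, N4 carries the acetyl group and is double-bonded to C9, which also holds a double bond to oxygen. C9 and N4 are neighbours, so the isocyanate offers two adjacent atoms to the two ends of the azide: N3 has to reach C9, and N2 has to reach N4. The new ring runs N3, N1, N2, N4, C9 and back to N3. As drawn, the ester group and the acetyl group are carried along on their nitrogens, and C9 keeps its oxygen.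

The step drawn here, read from left to right, is a 1,3-dipolar cycloaddition of an organic azide to an isocyanate.

To watch N3-C9 and N2-N4 along the path, read their distances and bond orders; the bond orders are of Wiberg's kind, in the IAO basis. Unless something else is named, an energy here is an electronic energy at B3LYP-D3(BJ)/def2-SVP in the gas phase and a barrier is counted from the complex of the two partners. Take N3 and C9, and N2 and N4, at a point near the start of the stretch: 3% into the stretch of the path in which the bonds change, the electronic energy at B3LYP-D3(BJ)/def2-SVP in the gas phase stands at 14.3 kcal/mol above the complex of the two partners; N3-C9 is 2.25 Å long (bond order 0.11), N2-N4 is 2.83 Å long (0.01).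

Where does the transition state lie on this stretch? 44% of the stretch of the path in which the bonds change lies before the transition state. How high is it? The calculation arrives at a barrier that comes to 26.5 kcal/mol above the complex of the two partners, in electronic energy at B3LYP-D3(BJ)/def2-SVP in the gas phase. Beside it stands a barrier that comes to 27.5 kcal/mol above the complex of the two partners, in electronic energy at ωB97M-V/def2-TZVP//B3LYP-D3(BJ)/def2-SVP in the gas phase.

Which of the two new bonds has come further at the transition state? N3-C9 is further along than N2-N4 at the transition state. Is that transition state early or late? At the transition state the two forming bonds stand, on average, at 34% of their change in bond order; under 40% counts as early and over 60% as late, so it is early; the per cent of the stretch measures something else, the place on the way.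

Do N3-C9 and N2-N4 form together or one after the other? Along the path N2-N4 lags behind N3-C9. N3-C9 reaches half of its change at 43% of the stretch of the path in which the bonds change, and N2-N4 reaches half of its change at 66% of that stretch. Along the path the bonds change in one stage.

Now look again at N3-C9 and N2-N4: 98% into the stretch of the path in which the bonds change, the electronic energy at B3LYP-D3(BJ)/def2-SVP in the gas phase stands at 7.5 kcal/mol below the complex of the two partners; N3-C9 is 1.41 Å long (bond order 1.03), N2-N4 is 1.50 Å long (1.01). The point at 98% of that stretch is not the path's end: its energy stands 9.1 kcal/mol above the minimum at the product end of the path. Across the whole path the calculation finds a reaction energy that comes to -16.6 kcal/mol between the minima at the two ends of the path, in electronic energy at B3LYP-D3(BJ)/def2-SVP in the gas phase.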